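What does this propyl carbamate turn into in this step, and how far does its barrier depend on the kind of calculation?

The step starts from a carbamate, and the drawing puts a propyl chain, a carbonyl group and an amino group around the reacting atoms: `CC[CH2:8]O[C:1](N)=[O:2]>>CC[C@H:8]1O[C@@:1]1(N)[OH:2]`. What is called its class here: steps of two public data sets, computed anew, whose bonds form, break and change in order between the same elements and in the same pattern as this one's.

Take the reactant, `CC[CH2:8]O[C:1](N)=[O:2]`, one group at a time. C1 is the carbonyl carbon: it carries the double bond to O2, the amino group and the chain oxygen. That oxygen links C1 to C8, the methylene carbon at the start of the propyl chain. C8 bears the chain oxygen, an ethyl group, the hydrogen H8 and a second hydrogen. Every atom on both sides is drawn without a formal charge.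

Four atoms react: C8, H8, O2 and C1. The C8-H8 bond breaks. H8 passes to O2, and the O2-H8 bond forms. The C8-C1 bond forms as well, a direct link between two carbons that the reactant joins only through the chain oxygen. C1-O2 drops to a single bond. The chain oxygen keeps both its bonds, and the amino group on C1 and the ethyl group on C8 stay where they are. At the saddle point, C8, H8, O2 and C1 form a ring of four atoms.

The product, `CC[C@H:8]1O[C@@:1]1(N)[OH:2]`, is an epoxide. Its new three-membered ring holds C8, C1 and the chain oxygen. C1 now bears the amino group and a hydroxyl group at O2, and C8 bears the ethyl group and one hydrogen. The drawing of the product fixes the configuration at both ring carbons.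

Electronic energies in the gas phase, barriers from the minimum at the reactant end of the path; both levels on geometries from B3LYP-D3(BJ)/def2-SVP. From B3LYP/def2-SVP to B3LYP-D3(BJ)/def2-SVP this step's barrier goes from 84.9 kcal/mol to 85.0 kcal/mol: by +0.1 kcal/mol. Among the 95 steps of its class computed alike the median move is -0.5 kcal/mol; between -1.4 kcal/mol and 0.0 kcal/mol lie eight of ten: this step lies over the upper end of that span. The class's median move, -0.5 kcal/mol, is small: what counts on a next step of this class computed alike is the allowance: the barrier at B3LYP/def2-SVP with the median added came within 0.9 kcal/mol of the barrier at B3LYP-D3(BJ)/def2-SVP in eight of ten or more of these steps. For this step too the sum came within the allowance: 84.4 kcal/mol, 0.6 kcal/mol from its barrier at B3LYP-D3(BJ)/def2-SVP; the allowance is the longer of the span's two sides, so a step beyond the span's nearer end can still lie within the allowance; with nothing added the two barriers lie 0.1 kcal/mol apart; this step is one of the 95 steps counted.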